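`Cl[C:4]1=[CH:9][C:2](=[O:8])[C:3](=[O:6])[O:7]1>>Cl[C:4]([CH:9]=[C:2]=[O:8])=[O:7].[C-:3]#[O+:6]`

`C[Si](C)(C)[C:4]1=[CH:9][C:2](=[O:8])[C:3](=[O:6])[O:7]1>>C[Si](C)(C)[C:4]([CH:9]=[C:2]=[O:8])=[O:7].[C-:3]#[O+:6]`

The two reactions shown share their class: either one, taken from left to right as drawn, is a loss of carbon monoxide from a furan-2,3-dione to an alpha-oxoketene.

One swap separates the two structures: the chlorine on C4 of the chloro member is replaced by a trimethylsilyl group, bound through silicon, in the trimethylsilyl member. Left-hand side in each case: one molecule, a five-membered ring of C2, C3, O7, C4 and C9, with a double bond between C4 and C9 and carbonyl oxygens O8 on C2 and O6 on C3. Right-hand side in each case: two molecules, the open-chain alpha-oxoketene and carbon monoxide. The bond changes are the same for both members. O7-C3 breaks and C3-C2 breaks, which leaves C3 and O6 as a separate molecule. C3-O6 rises to the triple bond of carbon monoxide. O7-C4 rises to a double bond, so O7 ends as the carbonyl oxygen on C4. C9-C4 drops to a single bond. C2-C9 rises to a double bond, so C2 ends as the ketene carbon, double-bonded to C9 and to O8. The changed group sits on C4 on both sides, directly on an atom whose bonds change. On the left-hand side O7 stands between C4 and C3.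

For both members the reaction energy is taken between the separate, relaxed molecules of the two sides, right-hand side less left-hand side; only the kind of energy changes; level and medium stay B3LYP-D3(BJ)/def2-SVP and the gas phase; reactants and products keep the structures optimised at B3LYP-D3(BJ)/def2-SVP, where their harmonic frequencies are computed as well; lower means more negative or less positive, and a lower member is named only where the two differ by more than 1.0 kcal/mol; the conditions behind a free energy are an ideal gas at 1 atm for each molecule, and 298.15 K; both reactions split one molecule into two; the entropy gained with the new free motion enters only the free energy, with a minus sign.

In electronic energy the reaction energy of the chloro member is 7.3 kcal/mol and that of the trimethylsilyl member 24.3 kcal/mol: a difference of 17.0 kcal/mol, and the chloro member lies lower.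

In free energy the chloro member shows a reaction energy of -8.2 kcal/mol, the trimethylsilyl member one of 8.4 kcal/mol, so that the chloro member lies 16.6 kcal/mol lower.

On paper, the trimethylsilyl member's reaction forwards and the chloro member's backwards add up to an exchange, whose energy is the trimethylsilyl member's reaction energy less the chloro member's.

Between electronic energy and free energy the shifts in reaction energy are -15.5 kcal/mol for the chloro member, -15.9 kcal/mol for the trimethylsilyl member; the difference between the two changes by 0.4 kcal/mol, from +17.0 kcal/mol to +16.6 kcal/mol.

From 235 reactions of this class 341 pairs were formed and counted: 0.3 kcal/mol is the median size of a difference's change, 15.7 kcal/mol that of a reaction energy's shift; in eight pairs out of ten the change is 0.6 kcal/mol or less; a lower member is named in electronic energy in 196 pairs; in free energy that member stays lower in 188, gives way in none, and the call is too close in 8; this pair is part of that count.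

In the case of one more pair from this class, take the difference in free energy to be its value in electronic energy: within 0.6 kcal/mol of that value eight times out of ten; the ranking is kept in 188 of 196 ranked pairs; for a single reaction energy the median shift is 15.7 kcal/mol, two times the difference's 0.3 kcal/mol or more; what is measured is the change of the kind of energy, not the error of the harmonic treatment.

Carried over unchanged, this pair's difference would be off by 0.4 kcal/mol, within the 0.6 kcal/mol allowed; and the chloro member keeps the lower reaction energy from electronic energy to free energy.

How often such an estimate holds was counted on some computed cases of the class; for further cases it may hold less often.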